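`FC(F)(F)[C:3]1=[C:7](C(F)(F)F)[C@@:1]2(c3cccc(Cl)c3)O[C@@H:2]1[CH:4]=[CH:8]2`

I begin with what is drawn. C1 is a bridgehead: it carries an aryl ring with a chlorine on it and the bridging oxygen. C2 is the other bridgehead: it carries a hydrogen and the same oxygen. C7 stands next to C1, C3 stands next to C2, and each of these two carries a trifluoromethyl group. C8 and C4 carry only hydrogens. Three bridges join C1 and C2: the oxygen, the pair C7 and C3, and the pair C8 and C4.

Here is the step, written out: `FC(F)(F)[C:3]1=[C:7](C(F)(F)F)[C@@:1]2(c3cccc(Cl)c3)O[C@@H:2]1[CH:4]=[CH:8]2>>FC(F)(F)[c:3]1[c:7](C(F)(F)F)[c:1](-c2cccc(Cl)c2)o[cH:2]1.[CH:8]#[CH:4]`. The step drawn here, read from left to right, is a retro-Diels-Alder loss of an alkyne from a 7-oxanorbornadiene to a furan.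

Two bonds break, C1-C8 and C2-C4. C8 and C4 leave as the alkyne. C1, C7, C3, C2 and the oxygen remain in one five-membered ring. C1 has no hydrogen and C2 has one, so the two breaking bonds differ.

The forecaster reasoned that the aryl ring and the oxygen would take up the deficiency developing at C1, so C1-C8 should loosen first and C2-C4 should lag. The forecaster argued that the emerging furan would need both bonds substantially broken before the transition state, so the path should run in one stage. The forecaster thought the two trifluoromethyl groups would leave that furan less stabilised, so the transition state should be late. The forecaster reasoned that losing the alkyne would be costly because the alkyne would be a poor dienophile, and it guessed a value for the barrier.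

Now I commit to numbers. I need two conventions. The level is B3LYP-D3(BJ)/def2-SVP in the gas phase and the energies are given in electronic energy, unless something else is named; a barrier is counted from the minimum at the reactant end of the path. The bond orders are of Wiberg's kind, in the IAO basis.

I check C1-C8 and C2-C4. 50% into the stretch of the path in which the bonds change, the electronic energy at B3LYP-D3(BJ)/def2-SVP in the gas phase stands at 34.0 kcal/mol above the minimum at the reactant end of the path; C1-C8 is 2.18 Å long (bond order 0.38), C2-C4 is 2.05 Å long (0.46).

Where does the transition state lie? The transition state comes at 52% of the stretch of the path in which the bonds change. The blind forecast that the transition state would be late does not hold: judged by how far the bond changes have come, the transition state is central.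

How high is the climb? The calculation gives a barrier in electronic energy above the minimum at the reactant end of the path at B3LYP-D3(BJ)/def2-SVP in the gas phase that comes to 34.0 kcal/mol. Beside it I set a barrier in electronic energy above the minimum at the reactant end of the path at ωB97M-V/def2-TZVP//B3LYP-D3(BJ)/def2-SVP in the gas phase that comes to 39.7 kcal/mol. The blind forecast of 33.0 kcal/mol for the barrier in electronic energy above the minimum at the reactant end of the path at B3LYP-D3(BJ)/def2-SVP in the gas phase lies 1.0 kcal/mol under the calculated value and counts as a hit.

Do C1-C8 and C2-C4 change together or one after the other? The blind forecast that C1-C8 would change before C2-C4 along the path has the numbers leaning in its favour: they put C1-C8 ahead, though not by enough on every measure for a firm call.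

And the shape of the whole path? The forecast that the path would run in one stage holds: the path has a single stage.

I take C1-C8 and C2-C4 once more. 96% into the stretch of the path in which the bonds change, the electronic energy at B3LYP-D3(BJ)/def2-SVP in the gas phase stands at 18.5 kcal/mol above the minimum at the reactant end of the path; C1-C8 is 2.58 Å long (bond order 0.05), C2-C4 is 2.53 Å long (0.06).

The point at 96% of that stretch is not the path's end: its energy stands 12.0 kcal/mol above the minimum at the product end of the path. The step has a reaction energy in electronic energy between the minima at the two ends of the path at B3LYP-D3(BJ)/def2-SVP in the gas phase that comes to 6.5 kcal/mol.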